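Read across the drawn reaction, `C=[C:3](C)[CH:6](C)[C:8](O)(O)[NH2:7]>>C[CH:6]=[C:8](O)O.C=[C:3](C)[NH2:7]`, the reacting atoms form a chain of three carbons with a nitrogen at one end. C8 carries two hydroxyl groups and the amino nitrogen N7, and it is joined to C6. C6 bears a methyl group and one hydrogen, and it links C8 to C3. C3 is an alkene carbon with a methyl group and a methylene end.

Comparing the two sides, N7 changes partner from C8 to C3, and C6 stays on C8. The C3-N7 bond forms, while C6-C3 and C8-N7 break, and C8-C6 rises to a double bond. One product, `CC=C(O)O`, has both hydroxyl groups on one end of its double bond. The other, `C=[C:3](C)[NH2:7]`, keeps the methylene end and the methyl group on C3 and now holds the amino group.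

At the saddle point of this step, the reacting atoms form a ring of four atoms. The saddle point and the minima on both sides were optimised at B3LYP-D3(BJ)/def2-SVP, and every other level discussed here is a single point on those geometries. How high is the barrier at the level of the geometry itself, and what is the energy of the whole step? How far do these numbers differ at the other levels?

For the discussion, what follows is electronic energy at B3LYP-D3(BJ)/def2-SVP in the gas phase wherever nothing else is named, with each barrier counted from the minimum at the reactant end of the path. The calculation places before this step a 76.3 kcal/mol barrier in electronic energy above the minimum at the reactant end of the path at B3LYP-D3(BJ)/def2-SVP in the gas phase. For the step as a whole, it finds a reaction energy in electronic energy between the minima at the two ends of the path at B3LYP-D3(BJ)/def2-SVP in the gas phase that comes to 13.9 kcal/mol.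

With the basis set of the geometry's own level kept, the step carries a 76.5 kcal/mol barrier in electronic energy above the minimum at the reactant end of the path at B3LYP/def2-SVP//B3LYP-D3(BJ)/def2-SVP in the gas phase. Its two ends are separated by a reaction energy in electronic energy between the minima at the two ends of the path at B3LYP/def2-SVP//B3LYP-D3(BJ)/def2-SVP in the gas phase that comes to 11.5 kcal/mol. In electronic energy in the gas phase, the change from B3LYP-D3(BJ)/def2-SVP to B3LYP/def2-SVP//B3LYP-D3(BJ)/def2-SVP moves the barrier, counted from the minimum at the reactant end of the path, by 0.2 kcal/mol, which counts as about the same.

What do the same geometries give with both the functional and the basis set changed? On those geometries, the calculation yields a 79.2 kcal/mol barrier in electronic energy above the minimum at the reactant end of the path at M06-2X/def2-TZVP//B3LYP-D3(BJ)/def2-SVP in the gas phase. For the whole step, it yields a reaction energy in electronic energy between the minima at the two ends of the path at M06-2X/def2-TZVP//B3LYP-D3(BJ)/def2-SVP in the gas phase that comes to 16.8 kcal/mol. In electronic energy in the gas phase, the change from B3LYP-D3(BJ)/def2-SVP to M06-2X/def2-TZVP//B3LYP-D3(BJ)/def2-SVP raises the barrier, counted from the minimum at the reactant end of the path, by 3.0 kcal/mol.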